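`CN(C)C(=O)[CH:3]=[N+:5]=[N-:2].C[C:9]#[CH:1]>>CN(C)C(=O)[C@H:3]1[N:5]=[N:2][C:9](C)=[CH:1]1`

`CN(C)C(=O)[CH:3]=[N+:5]=[N-:2].CCO[C:9]#[CH:1]>>CCO[C:9]1=[CH:1][C@@H:3](C(=O)N(C)C)[N:5]=[N:2]1`

Taken from left to right as drawn, each of the two reactions is a 1,3-dipolar cycloaddition of a diazo compound to an alkyne.

Both reactions use the same diazo compound on the left-hand side: a dimethylamide group on C3, and the chain C3, N5, N2, with a positive charge on N5 and a negative charge on N2. Beside it stands an alkyne with the triple bond C1-C9 and a hydrogen on C1. The right-hand side of each reaction holds one molecule, a ring of five atoms, C3, N5, N2, C9 and C1, and the two formal charges are gone. That ring has two bonds the left-hand side lacks: C3-C1 forms, and N2-C9 forms. The double bond C3-N5 is lost and drops to a single bond, and the triple bond C1-C9 drops to a double bond. One group separates the two reactions, the one on C9: a methyl group in the methyl member, and an ethoxy group, bound through its oxygen, in the ethoxy member. On either side that group stands directly on an atom whose bonds change: on the left on C9 of the triple bond, on the right on C9 of the ring, bonded to N2 and doubly bonded to C1.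

Right-hand side less left-hand side, taken between the separate, relaxed molecules of the two sides: that is either member's reaction energy; lower means further towards the negative; at 1.0 kcal/mol or less apart, two reaction energies are too close to call; the four reaction energies are electronic energies, computed for the gas phase; the structures of reactants and products were optimised once, at B3LYP-D3(BJ)/def2-SVP, and both levels use them. At B3LYP-D3(BJ)/def2-SVP the methyl member shows a reaction energy of -49.1 kcal/mol, the ethoxy member one of -57.7 kcal/mol; the ethoxy member's reaction energy is the lower of the two, by 8.6 kcal/mol. The reaction energies at ωB97M-V/def2-TZVP are -50.2 kcal/mol (the methyl member) and -58.8 kcal/mol (the ethoxy member): the ethoxy member is lower in reaction energy by 8.6 kcal/mol. On paper, the ethoxy member's reaction forwards and the methyl member's backwards add up to an exchange, whose energy is the ethoxy member's reaction energy less the methyl member's. The step from B3LYP-D3(BJ)/def2-SVP to ωB97M-V/def2-TZVP changes the reaction energy of the methyl member by -1.1 kcal/mol and that of the ethoxy member by -1.1 kcal/mol: the difference stays at -8.6 kcal/mol, the same to the tenth. For this class the count runs over 566 pairs, which draw on 491 reactions: 0.5 kcal/mol is the median size of a difference's change, 2.5 kcal/mol that of a reaction energy's shift; in eight pairs out of ten the change is 1.4 kcal/mol or less; 448 pairs can be ranked at B3LYP-D3(BJ)/def2-SVP, and at ωB97M-V/def2-TZVP the ranking is unchanged in 405, reversed in 11 and lost, as too close, in 32; the pairs counted for the class include this pair. Looking ahead to the next pair of this class, take the difference at ωB97M-V/def2-TZVP to be its value at B3LYP-D3(BJ)/def2-SVP: within 1.4 kcal/mol of that value eight times out of ten; the lower member stays the lower in 405 of 448 pairs that can be ranked; for a single reaction energy the median shift is 2.5 kcal/mol: at least twice a difference's 0.5 kcal/mol; agreement between the two settings is counted; the accuracy of either level is a separate matter. In this pair the difference is the same to the tenth at both settings, within the rule's 1.4 kcal/mol; at B3LYP-D3(BJ)/def2-SVP as at ωB97M-V/def2-TZVP, the lower reaction energy belongs to the ethoxy member.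

How often such an estimate holds was counted on some computed cases of the class; for further cases it may hold less often.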